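Which bonds have to be made and broken here? You read them off the reaction as drawn: `C[C:1]1(C)[CH:7]=[CH:8][C:6](c2ccc(C#N)cc2)=[CH:3][S:2]1>>C[C:1](C)=[CH:7]/[CH:8]=[C:6](/c1ccc(C#N)cc1)[CH:3]=[S:2]`. As drawn, from left to right, this step is a six-electron ring opening of a 2H-thiopyran, in which the bond from sulfur to the saturated ring carbon breaks, to an open-chain thiocarbonyl compound with a cis middle double bond. What does the reactant hold? Its six-membered ring runs from S2 to C1, on to C7, C8, C6 and C3, and back to S2, and sulfur is the one heteroatom in that ring. You find two double bonds in it, one between C7 and C8 and one between C6 and C3. What sits at the reacting atoms? C1 carries two methyl groups, and its ring neighbours are S2 and C7, so it bears no hydrogen. C3 stands between S2 and C6 and bears one hydrogen. C7 and C8 bear one hydrogen each. C6 carries a phenyl ring with a cyano group in the para position. Where does the ring open? S2-C1 breaks, and between atoms that start apart no bond forms. Now look at what is new in the product, an open chain. S2-C3 rises to a double bond, and S2 now has C3 as its one neighbour. C1-C7 rises to a double bond, which leaves the two methyl groups on an alkene end. C8-C6 rises to a double bond, and this one bears the aryl group at C6. C7-C8 and C6-C3 each drop to a single bond. Electronic energies in the gas phase, barriers from the reactant at its lowest located minimum; both levels on geometries from B3LYP-D3(BJ)/def2-SVP. This step's barrier reads 23.7 kcal/mol at B3LYP/def2-SVP and 23.9 kcal/mol at B3LYP-D3(BJ)/def2-SVP, a move by +0.2 kcal/mol. Computed alike, 290 steps of its class show a median move of +0.1 kcal/mol; the middle eight tenths reach from -0.1 kcal/mol to +0.5 kcal/mol: this step lies inside that span. At +0.1 kcal/mol the class's median move adds little, so the allowance matters most; the barrier at B3LYP-D3(BJ)/def2-SVP of a next step computed alike is estimated by its barrier at B3LYP/def2-SVP with the class's median added, give or take 0.4 kcal/mol: eight of ten or more of the steps counted came within the allowance. This step's own barriers, 23.7 kcal/mol at B3LYP/def2-SVP and 23.9 kcal/mol at B3LYP-D3(BJ)/def2-SVP, differ by 0.2 kcal/mol; with the median added the sum reads 23.8 kcal/mol and misses by 0.1 kcal/mol: within the allowance. This step is itself among the 290 steps counted. This step's barrier is better taken from ωB97M-V/def2-TZVP, which on the same geometries gives 31.8 kcal/mol.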